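`C[C:6](C)=[O+:1][O-:3].Fc1cccc(C[OH:2])c1>>C[C:6](C)([O:1][OH:3])[O:2]Cc1cccc(F)c1`

`C[C:6](C)=[O+:1][O-:3].Fc1c(F)c(F)c(C[OH:2])c(F)c1F>>C[C:6](C)([O:1][OH:3])[O:2]Cc1c(F)c(F)c(F)c(F)c1F`

The pair shown is made of two reactions of a single class: each time, from left to right as drawn, an addition of the O-H bond of a single water or alcohol molecule across a carbonyl oxide, computed in the gas phase.

The single change between the two structures is on the aryl ring of the alcohol: the 3-fluorophenyl member has one fluorine there, two ring bonds from the carbon that bears the methylene group, while the pentafluorophenyl member has fluorine on all five free ring positions. So four ring hydrogens of the 3-fluorophenyl member are fluorines in the pentafluorophenyl member.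

Left-hand side, both members: two separate molecules. One is the carbonyl oxide: C6 carries two methyl groups and a double bond to O1, which has a formal plus charge and is bonded to O3, which has a formal minus charge. The other is the alcohol: O2 carries H2 and a methylene carbon, and that carbon is attached to the ring.

Right-hand side, both members: one molecule with no formal charges. C6-O2 forms, O3-H2 forms, O2-H2 breaks, and C6-O1 drops to a single bond. C6 now has four single bonds, to the two methyl carbons, O1 and O2, and the chain from C6 through O1 and O3 ends in H2.

The changed ring stands on no atom whose bonds change. On the left, the methylene carbon separates it from O2. On the right, the methylene carbon and O2 separate it from C6. The fluorines lie further off, on the ring carbons.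

Which member has the lower, that is the more negative, reaction energy is said only for differences above 1.0 kcal/mol; reactants and products keep their gas-phase structures, and the solvent model is applied to these in a single-point calculation; only the medium changes; the reaction energies stay electronic and at B3LYP-D3(BJ)/def2-SVP; both reaction energies are defined alike: the difference between the separate, relaxed molecules of the two sides, with the left-hand side subtracted.

The 3-fluorophenyl member has a reaction energy of -44.0 kcal/mol in the gas phase, the pentafluorophenyl member one of -45.0 kcal/mol: too close to call, the difference being 1.0 kcal/mol.

The reaction energies in a conductor-like polarizable continuum model of toluene are -39.8 kcal/mol (the 3-fluorophenyl member) and -40.9 kcal/mol (the pentafluorophenyl member), so that the pentafluorophenyl member lies 1.1 kcal/mol lower.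

The pentafluorophenyl member's reaction energy less the 3-fluorophenyl member's equals the energy of an exchange on paper, in which the pentafluorophenyl member's reaction runs forwards and the 3-fluorophenyl member's backwards.

On going from the gas phase to the conductor-like model of toluene the reaction energy of the 3-fluorophenyl member shifts by +4.2 kcal/mol, the one of the pentafluorophenyl member by +4.1 kcal/mol: the difference goes from -1.0 kcal/mol to -1.1 kcal/mol, a change of 0.1 kcal/mol.

For this class the count runs over 132 pairs, which draw on 95 reactions: the median shift of a reaction energy is 3.6 kcal/mol in size, the median change of a difference 0.3 kcal/mol; eight in ten differences change by 0.7 kcal/mol or less; of 87 pairs with a lower member in the gas phase, that member is still the lower in the conductor-like model of toluene in 81, the other one in none, and the call is too close in 6; the pairs counted for the class include this pair.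

Given a further pair from this class, carry the difference in the gas phase over unchanged; eight times out of ten the difference in the conductor-like model of toluene lies within 0.7 kcal/mol of that; of the 87 ranked pairs the ranking survives in 81; for a single reaction energy the median shift is 3.6 kcal/mol: at least twice a difference's 0.3 kcal/mol; what is measured is the change of medium, not the error of the continuum model.

For this pair the rule is off by 0.1 kcal/mol, a miss within the 0.7 kcal/mol that covers eight pairs in ten; and a ranking is possible in the conductor-like model of toluene (the pentafluorophenyl member lower) but not in the gas phase.

How often such an estimate holds was counted on some computed cases of the class; for further cases it may hold less often.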